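The case can be read from the two drawn structures. The first partner, `N[C:1](=O)[OH:6]`, has a carbon, C1, that carries an amino group, a carbonyl oxygen and the hydroxyl oxygen O6. The second partner, `NC(=O)/[N:4]=[N:7]/O`, holds a nitrogen-nitrogen double bond. N4 bears a carboxamide group, and N7 bears a hydroxyl group. In the product, `NC(=O)[N:4]([OH:6])[N:7](O)[C:1](N)=O`, the hydroxyl group of O6 sits on N4 and the carbamoyl carbon C1 sits on N7. Two bonds form, N7-C1 and N4-O6. One bond breaks, C1-O6. N7-N4 drops to a single bond. The reacting atoms C1, O6, N4 and N7 make a ring of four atoms at the transition state.

From these structures alone a forecaster worked out a sequence. The forecaster reasoned that O6 would attack N4, the nitrogen next to the carboxamide, and that electron density would then be pushed onto N7. It reasoned that N7 would turn toward C1 while the carbon-oxygen single bond was still whole, and that this bond would be cut only afterwards. The forecaster pictured a path with a single saddle point that would nonetheless run as two stages, with bond making expected to precede bond breaking. The forecaster concluded that the transition state would be late, since both new bonds should be assembled in advance of the departure of the old one. For the barrier the forecaster argued from the tight four-centre arrangement, the expected loss of conjugation in the azo unit and the absence of any proton relay.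

Two conventions are needed for what the calculation finds. For the energies, unless something else is named, an energy here is an electronic energy at B3LYP-D3(BJ)/def2-SVP in the gas phase, and a barrier is counted from the complex of the two partners. For the bonds, the bond orders are of Wiberg's kind, in the IAO basis.

The path is followed from the reactant end, and the thing to watch at each point is the set of three bonds among C1, O6, N4 and N7. On the way to the saddle point, at 25% of the stretch of the path in which the bonds change the electronic energy at B3LYP-D3(BJ)/def2-SVP in the gas phase is 72.9 kcal/mol above the complex of the two partners, with N7-C1 at 2.04 Å (bond order 0.18), N4-O6 at 1.99 Å (0.15), C1-O6 at 1.64 Å (0.74).

Where does the top of the path lie? The transition state comes at 50% of the stretch of the path in which the bonds change. The climb to it comes out as a barrier of 91.5 kcal/mol in electronic energy above the complex of the two partners at B3LYP-D3(BJ)/def2-SVP in the gas phase. On the same geometries the second level puts a barrier of 94.7 kcal/mol in electronic energy above the complex of the two partners at ωB97M-V/def2-TZVP//B3LYP-D3(BJ)/def2-SVP in the gas phase. On the height, the blind forecast of 38.0 kcal/mol for the barrier in electronic energy above the complex of the two partners at B3LYP-D3(BJ)/def2-SVP in the gas phase came out 53.5 kcal/mol too low. The blind forecast that the transition state would be late does not hold: judged by how far the bond changes have come, the transition state is central.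

Beyond the saddle point the same three distances are worth reading again, close to the product end of the stretch. There, at 97% of the stretch of the path in which the bonds change the electronic energy at B3LYP-D3(BJ)/def2-SVP in the gas phase is 59.7 kcal/mol above the complex of the two partners, with N7-C1 at 1.54 Å (bond order 0.86), N4-O6 at 1.43 Å (0.96), C1-O6 at 2.21 Å (0.06).

What remains is how the bond changes are distributed along the path. The blind forecast that the path would run in two stages does not hold: the path runs in one stage. As for the sequence of the carbon-nitrogen and carbon-oxygen bonds, the forecast that N7-C1 would change before C1-O6 along the path is one that the numbers lean against: the bond orders at the two points above put C1-O6 slightly ahead, though not by enough on every measure for a firm call.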